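Look at what sits on the reacting atoms in this step: `CO[C@@H:4]([CH:1]=[CH2:9])[CH2:2][C:8](c1ccccc1)=[CH2:5]>>CO/[CH:4]=[CH:1]/[CH2:9][CH2:5][C:8](c1ccccc1)=[CH2:2]`. On the left, C4 carries a methoxy group and is bonded to C1, the inner carbon of a vinyl group whose end is C9. C2 is a methylene that links C4 to C8, and C8 carries a phenyl group and the methylene end C5. So the chain C9, C1, C4, C2, C8, C5 holds six carbons with a double bond at each end.

Now read across to the right. C9-C5 forms and C4-C2 breaks. C1-C4 rises to a double bond and C2-C8 rises to a double bond. C9-C1 drops to a single bond and C8-C5 drops to a single bond. The methoxy group stays on C4, and the phenyl group stays on C8.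

The step drawn here, read from left to right, is a Cope rearrangement.

The saddle point and the minima on both sides were optimised at B3LYP-D3(BJ)/def2-SVP, and at the saddle point the reacting atoms form a ring of six atoms, a boat. Every other level you meet here is a single point on those geometries. What do you want to know? How high is the barrier at each level, and what is the reaction energy?

Barriers are counted from the reactant at its lowest located minimum; unless something else is named they are given in electronic energy, in the gas phase, at B3LYP-D3(BJ)/def2-SVP. For this step the calculation finds a barrier of 35.1 kcal/mol in electronic energy above the reactant at its lowest located minimum at B3LYP-D3(BJ)/def2-SVP in the gas phase. Alongside it stands a reaction energy in electronic energy between the separate, relaxed molecules of the two sides at B3LYP-D3(BJ)/def2-SVP in the gas phase that comes to -5.0 kcal/mol.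

What happens when you change the basis set alone? This step then has a barrier of 35.2 kcal/mol in electronic energy above the reactant at its lowest located minimum at B3LYP-D3(BJ)/def2-TZVP//B3LYP-D3(BJ)/def2-SVP in the gas phase. Beside that you read a reaction energy in electronic energy between the separate, relaxed molecules of the two sides at B3LYP-D3(BJ)/def2-TZVP//B3LYP-D3(BJ)/def2-SVP in the gas phase that comes to -4.0 kcal/mol. And the shift? Going from B3LYP-D3(BJ)/def2-SVP to B3LYP-D3(BJ)/def2-TZVP//B3LYP-D3(BJ)/def2-SVP, in electronic energy in the gas phase, moves the barrier, counted from the reactant at its lowest located minimum, by 0.0 kcal/mol, which counts as about the same.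

Now keep that basis set and change to another functional. The step now shows a barrier of 37.3 kcal/mol in electronic energy above the reactant at its lowest located minimum at PBE0-D3(BJ)/def2-TZVP//B3LYP-D3(BJ)/def2-SVP in the gas phase. With it comes a reaction energy in electronic energy between the separate, relaxed molecules of the two sides at PBE0-D3(BJ)/def2-TZVP//B3LYP-D3(BJ)/def2-SVP in the gas phase that comes to -4.6 kcal/mol. How far is that from the starting number? Going from B3LYP-D3(BJ)/def2-SVP to PBE0-D3(BJ)/def2-TZVP//B3LYP-D3(BJ)/def2-SVP, in electronic energy in the gas phase, raises the barrier, counted from the reactant at its lowest located minimum, by 2.2 kcal/mol.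

One level remains. Here you get a barrier of 39.7 kcal/mol in electronic energy above the reactant at its lowest located minimum at B3LYP/6-31G(d)//B3LYP-D3(BJ)/def2-SVP in the gas phase. The same level has a reaction energy in electronic energy between the separate, relaxed molecules of the two sides at B3LYP/6-31G(d)//B3LYP-D3(BJ)/def2-SVP in the gas phase that comes to -2.6 kcal/mol. And the shift this time? Going from B3LYP-D3(BJ)/def2-SVP to B3LYP/6-31G(d)//B3LYP-D3(BJ)/def2-SVP, in electronic energy in the gas phase, raises the barrier, counted from the reactant at its lowest located minimum, by 4.6 kcal/mol.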